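The question: how does the five-membered ring of `C[C:6]1=[CH:9][C:8](=O)[C:2](=[O:3])[N:7]1C` come apart into `C/N=C(\C)C=C=O` and `[C-]#[O+]`, and how high is the barrier on that route?

Two bonds have to break, N7-C2 and C2-C8, and both of them are bonds to the same carbon, C2. No bond forms between atoms that were apart; every other change is a change of order. N7-C6 rises to a double bond, C8-C9 rises to a double bond, and C9-C6 drops to a single bond. C2-O3 rises to the triple bond of the carbon monoxide that leaves.

The drawing shows what this means for the atoms. The ring runs from N7 through C6, C9, C8 and C2 back to N7. Methyl groups stand on N7 and C6, and C2 and C8 each carry a carbonyl oxygen, with O3 on C2. Once C2 has gone with O3, the other four ring atoms make up the open chain of the product, which runs from C8 through C9 and C6 to N7. C8 keeps its oxygen and N7 keeps its methyl group.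

Four things are open. Where on the path does the transition state lie? Do N7-C2 and C2-C8 change together or one after the other? How high is the barrier? Does the path pass through one stage or several?

The two bonds at C2 are the ones to follow, by length and by bond order; by bond order is meant the Wiberg bond order in the IAO basis. Barriers are counted from the minimum at the reactant end of the path; unless something else is named they are given in electronic energy, in the gas phase, at B3LYP-D3(BJ)/def2-SVP.

On the climb, look at the two bonds that hold C2 in the ring. 24% into the stretch of the path in which the bonds change, the electronic energy at B3LYP-D3(BJ)/def2-SVP in the gas phase stands at 26.1 kcal/mol above the minimum at the reactant end of the path; N7-C2 is 1.58 Å long (bond order 0.88), C2-C8 is 1.96 Å long (0.62).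

For the sequence, each of these two bonds has its own mark on the path. N7-C2 is half changed at 40% of the stretch of the path in which the bonds change, and C2-C8 is half changed at 41% of that stretch.

The next thing to locate is the saddle point itself. In the calculation, the transition state comes at 60% of that stretch. Judged by how far the bond changes have come, the transition state is late.

The top of the path answers the question of height. The saddle point carries a barrier in electronic energy above the minimum at the reactant end of the path at B3LYP-D3(BJ)/def2-SVP in the gas phase that comes to 45.6 kcal/mol. Right beside it stands a barrier in electronic energy above the minimum at the reactant end of the path at ωB97M-V/def2-TZVP//B3LYP-D3(BJ)/def2-SVP in the gas phase that comes to 43.9 kcal/mol.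

Beyond the saddle point, the eye goes back to the same two bonds, now on the descent toward the open chain and the departing carbon monoxide. 76% into the stretch of the path in which the bonds change, the electronic energy at B3LYP-D3(BJ)/def2-SVP in the gas phase stands at 44.6 kcal/mol above the minimum at the reactant end of the path; N7-C2 is 2.27 Å long (bond order 0.21), C2-C8 is 2.57 Å long (0.09).

Over the whole route from the reactant end to the product end, the path has a single stage.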